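Start with what sits on the reacting atoms, and take it straight from the drawing: `O=C(c1cccc([C:2]#[N+:6][S-:7])c1)C(F)(F)F.Br[C:4]#[CH:1]>>O=C(c1cccc(-[c:2]2[n:6][s:7][c:4](Br)[cH:1]2)c1)C(F)(F)F`. On the left you have two molecules. C2 is the carbon of the nitrile sulfide unit, and it carries a benzene ring. The two ring positions next to the one bearing C2 carry hydrogens, and meta to C2 stands a trifluoroacetyl group, a ketone carbonyl with a trifluoromethyl group on it. From C2 the chain runs to N6 and on to S7, with a triple bond drawn between C2 and N6, a formal positive charge on N6 and a formal negative charge on S7. The partner is bromoacetylene: C4 carries the bromine, C1 carries a hydrogen, and a triple bond is drawn between them. As drawn, from left to right, this step is a 1,3-dipolar cycloaddition of a nitrile sulfide to an alkyne.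

What happens at these atoms, then? Two bonds form: C2-C1 and S7-C4. Which end of the alkyne goes where? The drawing tells you. The carbon with the hydrogen, C1, bonds to the carbon with the benzene ring, C2, and the carbon with the bromine, C4, bonds to the sulfur, S7. So what stands at each new bond? The new bond C2-C1 has the benzene ring at one end and a hydrogen at the other. The new bond S7-C4 has the bromine at its carbon end and N6 next to its sulfur end.

And the two triple bonds of the left side? C2-N6 and C1-C4 are ring bonds in the product. Count round that ring and you pass five atoms: C2, N6, S7, C4 and C1, which makes the product an isothiazole. It is drawn with a formal charge on neither N6 nor S7. You can now read off each position: C4 holds its bromine beside S7, C1 holds its hydrogen between C2 and C4, and C2 holds the benzene ring beside N6. The trifluoroacetyl group stands on that benzene ring, meta to C2, on both sides of the drawing.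

Counted from the complex of the two partners, the energies are electronic, at B3LYP-D3(BJ)/def2-SVP in the gas phase; how far a bond has come is measured by the share made of its change in Wiberg bond order from end to end of the path. 13.7 kcal/mol up to the saddle point, -79.8 kcal/mol from end to end of the path. The saddle point has C2-C1 at 2.33 Å (bond order 0.22) and S7-C4 at 2.79 Å (bond order 0.20). There the two forming bonds have come 17% of their way on the mean; in its class, 205 steps computed alike, the median is 18% and eight of ten lie between 16% and 20%: this step lies at the lower edge of that span, within a point of its end. These steps split at their median reaction energy, -75.4 kcal/mol: the more downhill half has its saddle points at a median of 17%, the other half at 19%: in this class the bonds have come less far at the saddle points of the more downhill steps; this step is of the more downhill half. Its class beside two others computed alike, in the order of their median reaction energies; each gives that median and the median of how far the bonds have come at the saddle points: this step's own class, 205 steps: -75.4 kcal/mol, 18%; 657 steps of the kind a 1,3-dipolar cycloaddition of a diazo compound to an alkene: -23.3 kcal/mol, 34%; 210 steps of the kind a Diels-Alder reaction of an azine with an alkene: -7.0 kcal/mol, 42%. Within 2 points of the median of this step's class: there lie eight of ten or more of its steps, and so much a next step of the class has to allow for; less far the more downhill that next step is. This step's reaction energy is better taken from ωB97M-V/def2-TZVP, which on the same geometries gives -88.7 kcal/mol. At ωB97M-V/def2-TZVP the median reaction energy for this step's class would be about -83 kcal/mol in place of -75.4 kcal/mol. At ωB97M-V/def2-TZVP the median reaction energy for the 1,3-dipolar cycloaddition of a diazo compound to an alkene would be about -31 kcal/mol in place of -23.3 kcal/mol. At ωB97M-V/def2-TZVP the median reaction energy for the Diels-Alder reaction of an azine with an alkene would be about -13 kcal/mol in place of -7.0 kcal/mol.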